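Which bonds change in the step `CO[C@@:6]1(c2ccncc2)[CH:1]=[CH:8][C:3]1=O>>CO/[C:6](c1ccncc1)=[CH:1]/[CH:8]=[C:3]=O`, and how high is its barrier?

The reactant is a four-membered carbocycle with one double bond and one ketone in the ring. C6 is the saturated ring carbon, and it bears a methoxy group and a pyridyl group. Two ring atoms stand next to C6: C3, the carbonyl carbon, and C1, a ring CH. C1 is joined by the ring's double bond to C8, the other ring CH, and C8 is joined to C3. Neither C3 nor C6 carries a hydrogen, and these two atoms are bonded to each other.

The product holds the same atoms but has an open chain, with the ring of the pyridyl group as its only ring. Its carbons run C6, C1, C8, C3, and the oxygen stands at the end of the chain on C3. Setting the two structures side by side gives the changes. C3-C6 breaks. That opens the ring. C3-C8 rises to a double bond, so C3 carries two double bonds, one to C8 and one to oxygen, and the chain ends in a ketene. C1-C6 rises to a double bond, and C8-C1 drops to a single bond. One bond breaks, none forms, and three others change order. The methoxy and pyridyl groups stay on C6, which is now an alkene carbon. As drawn, the methoxy group stands trans to C8 across C1-C6.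

Energies are electronic, at B3LYP-D3(BJ)/def2-SVP; the barrier is counted from the minimum at the reactant end of the path; each number in a solvent rests on single points at the gas-phase geometries and is set against the gas phase; 0.5 kcal/mol or less counts as about the same. For this ring opening the calculation finds a barrier of 19.8 kcal/mol in the gas phase. With the conductor-like model, acetonitrile raises the barrier by 0.1 kcal/mol; toluene raises it by 0.1 kcal/mol: both count as about the same as in the gas phase. With SMD, acetonitrile raises the barrier by 0.2 kcal/mol; toluene raises it by 0.4 kcal/mol: both count as about the same as in the gas phase. Which of the two continuum models is used, the conductor-like one or SMD, moves the barrier by no more than 0.5 kcal/mol for either solvent. The charges are IAO charges. The labelled atoms are the ring carbons of the reactant as drawn, namely the carbonyl carbon C3, C6 with its methoxy and pyridyl groups, and the ring CH atoms C1 and C8; at them C3-C6 breaks, C3-C8 and C1-C6 rise to double bonds, and C8-C1 drops to a single bond. At the transition state the labelled atoms bear about as much charge, signs aside, as at the reactant end of the path. Of every 100 steps computed alike whose labelled atoms bear about as much charge, signs aside, at the transition state, acetonitrile in the conductor-like model lowers the barrier in 51, leaves it about the same in 33 and raises it in 16: this step is one of the 33 with about the same barrier; in SMD acetonitrile leaves this step's barrier about the same.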